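How high is the barrier when one aromatic ring has to swing past its neighbour across the single bond that joins them? We start at the board with a pair of drawings. First we draw `c1(C(=O)NC)c[n:7][c:8]([NH2:11])[c:1](-[c:4]2[cH:2]c(cc(Cl)[c:3]2[Cl:12])Cl)[cH:6]1`, molecule A, a pyridine carrying a methyl amide, joined at C1 to C4 of a benzene ring that carries chlorines. Beside it we draw `n1c(ncc2c1n[c:17]([c:18]([cH:14]2)-[c:19]1[c:15](Br)ccc[c:20]1[Cl:13])N)C`, molecule B, a pyrimidine fused to a pyridine, with C18 of the pyridine joined to C19 of a benzene ring that carries a bromine and a chlorine. In each the step is a turn about the bond that joins two aromatic rings, through the flat form. We take all our numbers from one calculation. Behind both geometries and energies stands OrbMol v2 (a neural network potential). At the moving part the drawings share a frame: in each, a benzene ring meets a ring containing nitrogen. The flanks on the nitrogen ring carry the same pair of groups in both drawings, while the flanks on the benzene ring differ, and we read them off first. Of the four atoms beside the axis of molecule A, C8 bears an amino group, C6 bears a hydrogen, C3 bears a chlorine and C2 bears a hydrogen. Of the four atoms beside the axis of molecule B, C15 bears a bromine, C20 bears a chlorine, C14 bears a hydrogen and C17 bears an amino group. Now we swing each benzene ring into the plane of its partner and see which atoms meet. In the flat form of molecule A C8 lines up with C2, and C6 with C3, and in the flat form of molecule B C20 lines up with C14, and C15 with C17. We circle the one pairing unique to molecule B: the bromine on C15 meets the amino group on C17.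

We follow molecule A first. At the start the twist about C1-C4 of molecule A is about 70°, at the transition state 6°, at the end about 70°. The torsion angle C8-C1-C4-C3 of molecule A measures 173° at the saddle. Next we check the frame around the axis. The angle C1-C4-C3 of molecule A goes from 122° at the start to 126° in the transition state and to 122° at the end. C1-C4 of molecule A reads 1.51 Å in the transition state, against 1.49 Å at the start and 1.49 Å at the end. Then we look along each edge of the axis. Where C8 of molecule A passes C2, the nearest approach is H11···H2 at 1.82 Å, and at the saddle point, where C6 of molecule A meets C3, H6···Cl12 is down to 2.25 Å. The drawing leaves one further motion for us to add. The group joined through C8-N11 of molecule A turns as well. Before we go on, we note where our numbers come from. The potential approximates ωB97M-V in def2-TZVPD. Molecule B now gets the same walk. The angle between the two ring planes of molecule B moves from about 85° through 13° at the transition state to about 85°. Where C20 of molecule B passes C14, the nearest approach is Cl13···H14 at 2.34 Å.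

Now we put energies on the board. Values are gas-phase electronic energy, counted from the starting minimum. We write down an 18.1 kcal/mol barrier for molecule A and a barrier of 37.6 kcal/mol for molecule B. Each barrier comes from one starting conformer only. Then we compare the ends of each path. The end minus the start of molecule A is 0.5 kcal/mol, too little to call one the lower, and the end of molecule B lies at 0.0 kcal/mol against the start, which counts as level. Each molecule has one computed transition state here, and others may exist. Setting the columns side by side, we read off the gap. Molecule B has the higher barrier, 19.5 kcal/mol above that of molecule A. We add one last note about the drawings. These molecules differ in more than the groups next to the axis.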